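`F[C:7]F.CCO[C:8]1=[CH:4]C(=O)CCC1`

An ethoxy group sits on C8 and a ketone carbonyl carbon is bonded to C4 in the reaction `F[C:7]F.CCO[C:8]1=[CH:4]C(=O)CCC1>>CCO[C@:8]12CCCC(=O)[C@H:4]1[C:7]2(F)F`. The step drawn here, read from left to right, is an addition of a singlet carbene to an alkene (cyclopropanation). The carbene is difluorocarbene, `F[C:7]F`: its carbon, C7, carries two fluorine atoms as its only neighbours. The alkene partner, `CCO[C:8]1=[CH:4]C(=O)CCC1`, is a cyclic ketone with a six-membered ring. Its ring double bond is C8-C4. On this double bond, C4 bears one hydrogen and the carbonyl carbon, while C8 bears the ethoxy oxygen and a ring methylene carbon. Three methylene groups in a row link that carbonyl carbon back to C8. The product, `CCO[C@:8]12CCCC(=O)[C@H:4]1[C:7]2(F)F`, is one bicyclic molecule, a three-membered ring fused to a six-membered ring. Two bonds form, C7-C8 and C7-C4, and the new small ring consists of C7, C8 and C4. C8-C4 drops to a single bond and is the edge shared by the two rings. In the product, C7 carries both fluorine atoms and is joined to C8 and C4. C8 now has four neighbours: the ethoxy oxygen, the ring methylene carbon, C4 and C7. C4 has the hydrogen, the carbonyl carbon, C8 and C7. Both C8 and C4 are drawn as stereocentres in the product. Each reaction energy is taken between the separate, relaxed molecules of the two sides; the comparison is of electronic energies in the gas phase; one set of geometries, optimised at B3LYP-D3(BJ)/def2-SVP, serves both levels. This step's reaction energy reads -38.8 kcal/mol at B3LYP-D3(BJ)/def2-SVP and -29.2 kcal/mol at B3LYP-D3(BJ)/def2-TZVP; the shift is +9.6 kcal/mol. Among the 153 steps counted for this class, the shift has a median of +9.4 kcal/mol, eight of ten from +8.7 kcal/mol to +10.1 kcal/mol; this step, one of those counted, lies inside that span. On a further step of the class, the estimate of the reaction energy at B3LYP-D3(BJ)/def2-TZVP is the value at B3LYP-D3(BJ)/def2-SVP plus 9.4 kcal/mol, usually to within 0.7 kcal/mol, as far as that span reaches from the median; the margin is on the shift between the two levels alone, not on how accurate either level is. Applied to this step, the rule turns -38.8 kcal/mol into -29.4 kcal/mol (plus 9.4 kcal/mol); the value computed at B3LYP-D3(BJ)/def2-TZVP is -29.2 kcal/mol; the difference, 0.2 kcal/mol, is inside the margin; if the 9.4 kcal/mol is left out, the gap comes to 9.6 kcal/mol.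

How often such an estimate holds was counted on some computed cases of the class; for further cases it may hold less often.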